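Take molecule A, `CC(=O)N[C@@H]1CCC[C@H](C(=O)Nc2nc[c:5](Cl)[c:8](-[c:4]3[n:1]4c(n[cH:2]3)CC(C)(C)[CH2:7]4)[cH:3]2)C1`. Start at the acetyl group: its amide nitrogen sits on a cyclohexane ring, and a methylene away on that ring another amide begins, with its carbonyl on the ring and its nitrogen on a pyridine ring. The pyridine carbon bearing that nitrogen is bonded to C3, and C3 to C8, where the walk reaches the axis. C8 is bonded to C4 of an imidazole ring, and the imidazole shares N1 and its neighbouring carbon with a saturated ring carrying a gem-dimethyl group. C4-C8 is the moving part. Of the four atoms beside the axis of molecule A, C5 bears a chlorine, C3 bears a hydrogen, N1 belongs to a fused ring and C2 bears a hydrogen. The step, each time, is the passage of two linked aromatic rings through a common plane.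

Molecule B, `CC(=O)N1CCC(c2nc3c(-c4c(F)cccc4F)[n+]([O-])cc[c:9]3[c:15](-[c:14]3[c:12]([Cl:10])ccc[cH:16]3)[cH:11]2)CC1`, also opens with an acetyl group, here on the nitrogen of a piperidine ring. The carbon opposite that nitrogen is bonded to a pyridine ring, and along that ring the walk runs through C11 to C15. This pyridine is fused to a further pyridine ring, with an oxide on its nitrogen and a difluorophenyl group beside that nitrogen. C15 is bonded to C14 of a benzene ring, and C14-C15 is the moving part. Next to the axis of molecule B, C16 bears a hydrogen, C12 bears a chlorine, C11 bears a hydrogen and C9 belongs to a fused ring. OrbMol v2 (a neural network potential) gave coordinates and energies.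

Molecule C, `CC(C)CC(=O)Nc1cc[c:19]([Cl:17])[c:18](-[c:24]2[cH:20]cnc3c(C(=O)c4cccs4)cn[n:21]32)[cH:22]1`, starts at an isobutyl group. A carbonyl follows, then an amide nitrogen on a benzene ring, and from the ring carbon bearing that nitrogen the walk runs through C22 to C18. C18 is bonded to C24 of a pyrimidine ring fused to a pyrazole ring, and the pyrazole carries a ketone whose far side is a thiophene ring. C18-C24 is the moving part. Next to the axis of molecule C, N21 belongs to a fused ring, C20 bears a hydrogen, C19 bears a chlorine and C22 bears a hydrogen.

How do the barriers of these axes rank? Counting starts at the starting minimum, in gas-phase electronic energy. The walk over the top meets a saddle point 1.9 kcal/mol above the start for molecule A. One starting conformer of each molecule was followed. Going through the plane brings N1 of molecule A past C3 and C2 past C5. The twist of one ring against the other of molecule A moves from about 30° through 6° at the saddle to about 35°. At the transition state, where N1 of molecule A meets C3, H7···H3 is down to 1.84 Å. The end minus the start of molecule A is 0.2 kcal/mol, too little to call one the lower. The potential was built to copy ωB97M-V with def2-TZVPD.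

Molecule C comes next in the answer. In the flat form of molecule C C19 lines up with C20, and C22 with N21. The calculation shows a 9.2 kcal/mol barrier for molecule C. The twist about C18-C24 of molecule C is about 60° in the first minimum, 0° in the transition state and about 55° in the second minimum. At the transition state, where C19 of molecule C meets C20, Cl17···H20 is down to 2.23 Å. End minus start of molecule C is 0.2 kcal/mol, too little to call one the lower. Each molecule has a single located transition state here, and others may exist.

Molecule B closes the answer. Going through the plane brings C12 of molecule B past C11 and C16 past C9. This crossing carries a barrier of 20.7 kcal/mol for molecule B. The twist about C14-C15 of molecule B reads 9° at the saddle, against about 70° in the first minimum and about 75° in the second minimum. Where C12 of molecule B passes C11, the nearest approach is Cl10···H11 at 2.26 Å. These molecules differ in more than the groups next to the axis. End minus start of molecule B is 0.1 kcal/mol, too little to call one the lower. The ranking can now be read from the values. The barriers rise in the order molecule A, molecule C, molecule B.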